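`C=[N:7][C:1](C)(O)[C:6](C)(N)[OH:5]>>C=[N:7][C:6](C)(N)[C:1](C)(O)[OH:5]`

Of the imine nitrogen and the migrating hydroxyl oxygen, which atom is most negative at the transition state, of the three places along the path?

The molecule is a chain of two neighbouring carbon atoms, each bearing a methyl group. One holds a hydroxyl group and the nitrogen of a methylene imine, the other an amino group and a hydroxyl group. The imine nitrogen and one hydroxyl group change places: C6-N7 and C1-O5 form, C6-O5 and C1-N7 break, and the reacting atoms make a ring of four atoms at the transition state.

The IAO charges on the labelled atoms, at B3LYP-D3(BJ)/def2-SVP, in e, each at the reactant end of the path, at the transition state and at the product end: C6 0.32, 0.30, 0.21; O5 -0.56, -0.75, -0.55; C1 0.30, 0.38, 0.41; N7 -0.26, -0.47, -0.26.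

N7 is the nitrogen of the methylene imine, doubly bonded to its terminal carbon, and O5 is the oxygen of the hydroxyl group next to the amino group. In the calculation, of the three places it is at the transition state that N7 is most negative: by 0.21 e against the reactant end of the path, by 0.21 e against the product end; of the three places it is at the transition state that O5 is most negative: by 0.19 e against the reactant end of the path, by 0.20 e against the product end.

Taken together, the labelled atoms bear more charge, whatever its sign, at the transition state than at either end of the path.

Bond by bond, the Wiberg order (IAO basis, at B3LYP-D3(BJ)/def2-SVP) at the reactant end of the path, the transition state, the product end: C6-N7 0.01, 0.13, 0.97; C1-O5 0.03, 0.32, 0.99; C6-O5 0.94, 0.22, 0.02; C1-N7 1.00, 0.25, 0.01.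

C6 is the carbon that bears the amino group and a methyl group; it parts from O5 and receives N7. Among its bonds and those of C1, of the bonds that form or break, C6-O5, which breaks, has come furthest at the transition state, 79% of its change in bond order, and C6-N7, which forms, least, 13%.

Over the bonds that form or break (C6-N7, C1-O5, C6-O5 and C1-N7) the synchronicity at the transition state comes to 0.63; at 1 all of them would have gone through the same share of their change in bond order.

Added up over the changing bonds that end at one atom, the Wiberg orders at the reactant end of the path, at the transition state and at the product end come to: N7 (C6-N7 and C1-N7): 1.01, 0.38, 0.98, lowest at the transition state; O5 (C1-O5 and C6-O5): 0.97, 0.54, 1.01, lowest at the transition state.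

Lowest at the transition state, by 0.10 or more against both ends, in 95, neither lowest nor highest by that much in 5, highest in 0: that is how the sum of the orders of an atom's changing bonds stands in every 100 labelled atoms, in the steps computed for this set as this one was, that have two or more such bonds and are more negative at the transition state than at either end of the path; N7 is among the 95 with the lowest sum at the transition state; O5 is among the 95 with the lowest sum at the transition state.

For the exchange of the imine nitrogen and the hydroxyl group between the two carbon atoms the calculation gives an 89.0 kcal/mol barrier in electronic energy above the minimum at the reactant end of the path at ωB97M-V/def2-TZVP//B3LYP-D3(BJ)/def2-SVP in the gas phase.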